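`c1ccc(C[C@H:7]2[CH:2]=[CH:3][CH2:5]2)cc1>>c1ccc(C/[CH:7]=[CH:2]/[CH:3]=[CH2:5])cc1`

`N#Cc1cccc([C@H:7]2[CH:2]=[CH:3][CH2:5]2)c1>>N#Cc1cccc(/[CH:7]=[CH:2]/[CH:3]=[CH2:5])c1`

Each of the two reactions drawn here, read from left to right, is an electrocyclic ring opening of a cyclobutene.

The single change between the two structures is the group on C7. The benzyl member carries a methylene carbon on C7, and that carbon bears an unsubstituted phenyl ring. The 3-cyanophenyl member has a phenyl ring bonded directly to C7, with the cyano group meta to that bond. In both members the group sits on an atom that loses a ring bond, and the cyano group lies on the aryl ring, away from the reacting atoms. Each reactant is a cyclobutene with a single substituent on a saturated ring carbon. The ring runs C7, C2, C3, C5: C2 and C3 share the ring double bond, C5 is a methylene carbon, and C7 is a stereocentre bearing hydrogen and the group. In both reactions C7-C5 breaks, which opens the ring. C7-C2 rises to a double bond, C3-C5 rises to a double bond, and C2-C3 drops to a single bond. Each product is an open-chain conjugated diene with a methylene end at C5, the group still on C7, and the C7-C2 double bond drawn trans.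

Two barriers that lie 1.0 kcal/mol or less apart count as too close to call; one set of geometries, from B3LYP-D3(BJ)/def2-SVP, serves both levels; a barrier means, for both members, the height above the reactant at its lowest located minimum; every barrier below is an electronic energy in the gas phase. For the benzyl member the barrier at B3LYP-D3(BJ)/def2-SVP is 33.4 kcal/mol, for the 3-cyanophenyl member it is 27.9 kcal/mol; the 3-cyanophenyl member's is the lower by 5.5 kcal/mol. The barriers at ωB97M-V/def2-TZVP are 35.7 kcal/mol for the benzyl member and 31.8 kcal/mol for the 3-cyanophenyl member: the 3-cyanophenyl member has the lower one, by 3.9 kcal/mol. The barriers move by +2.3 kcal/mol for the benzyl member and by +3.9 kcal/mol for the 3-cyanophenyl member between B3LYP-D3(BJ)/def2-SVP and ωB97M-V/def2-TZVP; taken as the 3-cyanophenyl member's barrier less the benzyl member's, the gap is -5.5 kcal/mol at B3LYP-D3(BJ)/def2-SVP and -3.9 kcal/mol at ωB97M-V/def2-TZVP, a move of 1.6 kcal/mol. With 177 pairs of 120 reactions of this class counted, 2.3 kcal/mol is the median size of a barrier's move and 0.3 kcal/mol that of a gap's; eight of ten gaps move by 1.1 kcal/mol or less; the order that is called at B3LYP-D3(BJ)/def2-SVP, in 110 pairs, stands at ωB97M-V/def2-TZVP in 99, is turned round in none and is too close to call in 11; this pair is among those counted. Where a further pair of the class comes in, the estimate of the gap at ωB97M-V/def2-TZVP is the gap at B3LYP-D3(BJ)/def2-SVP, to within 1.1 kcal/mol in eight cases of ten; the barriers themselves move at least twice as far: 2.3 kcal/mol in the median against 0.3 kcal/mol; the 1.1 kcal/mol comes from the spread of the gaps' moves and holds nothing of the error of either level. This pair's own move of the gap, 1.6 kcal/mol, lies beyond the 1.1 kcal/mol of eight in ten; and the order stands: the lower barrier is the 3-cyanophenyl member's at B3LYP-D3(BJ)/def2-SVP and at ωB97M-V/def2-TZVP.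

How often such an estimate holds was counted on some computed cases of the class; for further cases it may hold less often.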